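Look first at what hangs on the reacting atoms. In `FC(F)(F)[C:4]#[N+:2][O-:1]` the carbon C4 carries a trifluoromethyl group and is joined to N2, which bears the formal positive charge, while O1 at the end bears the negative one. In `C/[CH:9]=[CH:6]/C=O` the carbon C9 carries a methyl group and C6 carries the aldehyde group. What has to happen? C4-C6 forms and O1-C9 forms, and you arrive at `C[C@H:9]1[O:1][N:2]=[C:4](C(F)(F)F)[C@@H:6]1C=O`. The transition state is a ring of five reacting atoms, with the enal s-cis.

How high would you put the climb with no computer at hand? The forecaster reasoned that the trifluoromethyl group should make the dipole strongly electrophilic, while the aldehyde should leave the alkene poor in electrons. It thought that two such partners would not pair ideally, but that the dipole should be reactive enough to meet the filled alkene orbital well. For the reaction energy, the forecaster argued that two pi bonds would be traded for two sigma bonds, and that a high-energy dipole would be used up, so it expected a strongly negative value.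

Now you need a convention: what follows is electronic energy at ωB97M-V/def2-TZVP on geometries from B3LYP-D3(BJ)/def2-SVP in the gas phase wherever nothing else is named, with each barrier counted from the separated molecules. For this saddle point the calculation gives a 12.6 kcal/mol barrier in electronic energy above the separated molecules at ωB97M-V/def2-TZVP//B3LYP-D3(BJ)/def2-SVP in the gas phase. On the height of the climb, the blind forecast of 10.5 kcal/mol for the barrier in electronic energy above the separated molecules at ωB97M-V/def2-TZVP//B3LYP-D3(BJ)/def2-SVP in the gas phase lies 2.1 kcal/mol under the calculated value. The blind forecast of -47.0 kcal/mol for the reaction energy in electronic energy between the separate, relaxed molecules of the two sides at ωB97M-V/def2-TZVP//B3LYP-D3(BJ)/def2-SVP in the gas phase lies 4.5 kcal/mol over the calculated value.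

Is that the only barrier you can quote? Walk through the kinds of energy. With the vibrations included, going from electronic energy to electronic energy with zero-point energy at B3LYP-D3(BJ)/def2-SVP in the gas phase moves the barrier, counted from the separated molecules, by 0.8 kcal/mol, which counts as about the same. One step further, going from electronic energy to enthalpy at B3LYP-D3(BJ)/def2-SVP in the gas phase moves the barrier, counted from the separated molecules, by 0.3 kcal/mol, which counts as about the same. Then comes the free energy, where you find a 26.0 kcal/mol barrier in free energy (harmonic, 1 atm) above the separated molecules at ωB97M-V/def2-TZVP//B3LYP-D3(BJ)/def2-SVP in the gas phase. Treating the soft vibrations separately leads to a 26.2 kcal/mol barrier in free energy (low modes after Grimme, 1 atm) above the separated molecules at ωB97M-V/def2-TZVP//B3LYP-D3(BJ)/def2-SVP in the gas phase. What about the standard state? For dissolved species the free energy refers to each species at unit molar concentration, whereas the gas convention refers to unit pressure. With that reference you get a 24.3 kcal/mol barrier in free energy (low modes after Grimme, 1 M) above the separated molecules at ωB97M-V/def2-TZVP//B3LYP-D3(BJ)/def2-SVP in the gas phase.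

Next keep the geometries and change the level: the barrier in electronic energy above the separated molecules in the gas phase, always with the saddle point and the minima on both sides as optimised at B3LYP-D3(BJ)/def2-SVP, comes to 7.6 kcal/mol at B3LYP-D3(BJ)/def2-SVP, 13.0 kcal/mol at B3LYP/6-31G(d), 12.9 kcal/mol at M06-2X/6-311+G(d,p) and 12.6 kcal/mol at ωB97M-V/def2-TZVP. Against the geometry's own level, in electronic energy in the gas phase, the change from B3LYP-D3(BJ)/def2-SVP to B3LYP/6-31G(d)//B3LYP-D3(BJ)/def2-SVP raises the barrier, counted from the separated molecules, by 5.4 kcal/mol. Likewise, in electronic energy in the gas phase, the change from B3LYP-D3(BJ)/def2-SVP to M06-2X/6-311+G(d,p)//B3LYP-D3(BJ)/def2-SVP raises the barrier, counted from the separated molecules, by 5.3 kcal/mol.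

Finally, surround the molecules with a continuum. For acetonitrile, going from the gas phase to the SMD (solvation model based on density) continuum model of acetonitrile at B3LYP-D3(BJ)/def2-SVP, in electronic energy, raises the barrier, counted from the separated molecules, by 1.5 kcal/mol. For toluene, going from the gas phase to the SMD (solvation model based on density) continuum model of toluene at B3LYP-D3(BJ)/def2-SVP, in electronic energy, raises the barrier, counted from the separated molecules, by 1.6 kcal/mol.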